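`CO[C:5]#[CH:7].CCO[BH:1]OCC`

What has to be made and what broken at B1, H1, C5 and C7 in `CO[C:5]#[CH:7].CCO[BH:1]OCC>>CCO[B:1](OCC)/[CH:7]=[CH:5]/OC`? Two bonds form, C7-B1 and C5-H1, and one breaks, B1-H1.

The step drawn here, read from left to right, is a hydroboration of an alkyne by a free monomeric borane, boron and hydrogen adding to one side over four centres.

What are the two molecules? The alkyne is `CO[C:5]#[CH:7]`. C5 and C7 share the triple bond; a methoxy group stands on C5, bound through its oxygen, and C5 bears no hydrogen. The terminal carbon C7 carries one hydrogen. The borane is `CCO[BH:1]OCC`. B1 carries three single bonds: two to the oxygens of its ethoxy groups and one to the hydrogen H1. Each molecule is neutral, and the drawing shows no formal charge on any atom.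

What is new in the product `CCO[B:1](OCC)/[CH:7]=[CH:5]/OC`? C7-C5 is drawn there as a double bond. C7 now bears B1 and its own hydrogen, and C5 bears the methoxy group and the former H1. As drawn, B1 and the methoxy group lie trans across that double bond.

Electronic energies in the gas phase, barriers from the separated molecules; both levels on geometries from B3LYP-D3(BJ)/def2-SVP. Between B3LYP-D3(BJ)/def2-SVP and B3LYP-D3(BJ)/def2-TZVP this step's barrier moves by +4.9 kcal/mol: from 24.0 kcal/mol to 28.9 kcal/mol. In its class the 126 steps computed alike have a median move of +4.9 kcal/mol; the middle eight tenths reach from +3.5 kcal/mol to +6.2 kcal/mol: this step lies inside that span. What to allow for on a next step of this class computed alike: 1.4 kcal/mol around the barrier at B3LYP-D3(BJ)/def2-SVP with the class's median added, as in eight of ten or more of these steps. With nothing added this step's barriers at B3LYP-D3(BJ)/def2-SVP and at B3LYP-D3(BJ)/def2-TZVP lie 4.9 kcal/mol apart; the median puts the sum at 28.9 kcal/mol, a distance of 0.0 kcal/mol: within the allowance. The 126 steps counted include this step.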